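`O=[c:3]1[o:7][c:6](-c2ccccc2Cl)[n:5][s:8]1>>O=[C:3]=[O:7].Clc1ccccc1[C:6]#[N+:5][S-:8]`

`O=[c:3]1[o:7][c:6](-c2ccncc2)[n:5][s:8]1>>O=[C:3]=[O:7].c1cc([C:6]#[N+:5][S-:8])ccn1`

Taken from left to right as drawn, each of the two reactions is a loss of carbon dioxide from a 1,3,4-oxathiazol-2-one to a nitrile sulfide.

The single change between the two structures is the group on C6: a 2-chlorophenyl group in the 2-chlorophenyl member, a 4-pyridyl group in the 4-pyridyl member. The left-hand side of each reaction is one molecule, a five-membered ring of one sulfur, one nitrogen, one oxygen and two carbons, with a carbonyl oxygen outside the ring on one of the carbons. The right-hand side of each holds two molecules: carbon dioxide and a nitrile sulfide that bears the group. In both members, C6-O7 and S8-C3 break, and the ring is gone. C3 and O7 belong to carbon dioxide on the right-hand side, where C3-O7 is drawn as a double bond. C6, N5 and S8 belong to the nitrile sulfide, where C6-N5 is drawn as a triple bond, N5 carries a positive formal charge and S8 a negative one. The changed group is bonded directly to C6 on both sides, and so sits on an atom whose bonds change. In the 2-chlorophenyl group, the chlorine stands on the ring carbon adjacent to the one bonded to C6. In the 4-pyridyl group, the ring nitrogen stands opposite the ring carbon bonded to C6.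

Reactants and products keep the structures optimised at B3LYP-D3(BJ)/def2-SVP, at whichever level their energy is computed; lower means more negative or less positive, and a lower member is named only where the two differ by more than 1.0 kcal/mol; the reaction energies compared are electronic ones, for the gas phase; for both members the reaction energy is taken between the separate, relaxed molecules of the two sides, right-hand side less left-hand side. The reaction energies at B3LYP-D3(BJ)/def2-SVP are 10.4 kcal/mol (the 2-chlorophenyl member) and 14.6 kcal/mol (the 4-pyridyl member): the 2-chlorophenyl member is lower in reaction energy by 4.2 kcal/mol. At B3LYP-D3(BJ)/def2-TZVP the reaction energy of the 2-chlorophenyl member is 7.4 kcal/mol and that of the 4-pyridyl member 11.7 kcal/mol: the 2-chlorophenyl member is lower in reaction energy by 4.3 kcal/mol. The difference, the 4-pyridyl member's reaction energy less the 2-chlorophenyl member's, is itself a reaction energy: that of a formal exchange, the 4-pyridyl member's reaction run forwards and the 2-chlorophenyl member's run backwards. From B3LYP-D3(BJ)/def2-SVP to B3LYP-D3(BJ)/def2-TZVP, -3.0 kcal/mol is the shift of the 2-chlorophenyl member's reaction energy and -2.9 kcal/mol that of the 4-pyridyl member's; the difference between the two changes by 0.1 kcal/mol, from +4.2 kcal/mol to +4.3 kcal/mol. For this class the count runs over 189 pairs, which draw on 157 reactions: 0.1 kcal/mol is the median size of a difference's change, 3.0 kcal/mol that of a reaction energy's shift; in eight pairs out of ten the change is 0.2 kcal/mol or less; of 50 pairs with a lower member at B3LYP-D3(BJ)/def2-SVP, that member is still the lower at B3LYP-D3(BJ)/def2-TZVP in 42, the other one in none, and the call is too close in 8; the pairs counted for the class include this pair. Looking ahead to the next pair of this class, take the difference as it stands at B3LYP-D3(BJ)/def2-SVP and use that value at B3LYP-D3(BJ)/def2-TZVP: eight pairs out of ten stay within 0.2 kcal/mol; the lower member stays the lower in 42 of 50 pairs that can be ranked; for a single reaction energy the median shift is 3.0 kcal/mol: at least twice a difference's 0.1 kcal/mol; agreement between the two settings is counted; the accuracy of either level is a separate matter. Held against that rule, this pair's difference changes by 0.1 kcal/mol, within the rule's 0.2 kcal/mol; the 2-chlorophenyl member stays the lower member, at B3LYP-D3(BJ)/def2-SVP and at B3LYP-D3(BJ)/def2-TZVP.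

How often such an estimate holds was counted on some computed cases of the class; for further cases it may hold less often.

B3LYP-D3(BJ)/def2-TZVP puts the reaction energies too low: on the same geometries ωB97M-V/def2-TZVP gives +17.9 kcal/mol for the 2-chlorophenyl member and +22.5 kcal/mol for the 4-pyridyl member.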